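`CC(C)CC[S@H+:9][SiH2-:2]`

Si2-H9 has to be made and S9-H9 has to be broken, and both bonds belong to the one hydrogen H9 in `CC(C)CC[S@H+:9][SiH2-:2]>>CC(C)CC[S:9][SiH3:2]`. The step drawn here, read from left to right, is a shift of a hydrogen from sulfur to silicon in the Lewis adduct of a silylene with a single thiol molecule, the second half of the insertion into the S-H bond, computed in the gas phase. The reactant is a single molecule with a pair of formal charges on neighbouring atoms: S9 carries the plus and Si2 the minus. S9 holds three groups as drawn: the hydrogen H9, the silicon Si2 and an isopentyl chain, joined through a methylene end, and the drawing marks the sense of this sulfur centre with a stereo label. Si2 holds S9 and two hydrogens of its own. In the product H9 stands on silicon through the new Si2-H9 bond. Si2 now bears three hydrogens and no charge, and S9 bears the chain and Si2 and no charge.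

The class here is one where one molecule passes through the saddle point; the barriers stand above the reactant at its lowest located minimum, and B3LYP-D3(BJ)/def2-SVP supplied energies, geometries and harmonic frequencies, for an ideal gas at 298.15 K and 1 atm. To reach a free energy of activation the electronic barrier is corrected for zero-point energy, for thermal enthalpy and, through minus the temperature times its change, for entropy. This step has an electronic barrier of 16.1 kcal/mol; in free energy it stands at 13.8 kcal/mol: a correction of -2.3 kcal/mol. 141 steps of the class are counted: their median correction is -2.2 kcal/mol, and four of five run from -2.8 kcal/mol to -1.7 kcal/mol; this step's correction lies inside that range. On a further step of the class take 2.2 kcal/mol off the electronic barrier and keep a margin of 0.6 kcal/mol: that held in at least four of five counted steps. Here: 13.9 kcal/mol with the median correction, 13.8 kcal/mol by the calculation: 0.1 kcal/mol apart, inside the margin.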